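Groups on the reacting atoms, straight from the drawing. In the azide `Fc1c(F)c(F)c([N:2]=[N+:9]=[N-:1])c(F)c1F`, N2 carries the aryl group directly: a benzene ring whose other five positions all hold fluorine, with two of those fluorines on the ring carbons next to the one bonded to N2. N9 is the middle nitrogen, formally positive as drawn. N1 is the far end of the azide, formally negative, with no substituent. In the alkene `C[C:7]([N+](=O)[O-])=[CH2:5]`, the two carbons of the double bond carry different groups. C7 holds a methyl group and the nitro group, which is attached through its nitrogen, and it has no hydrogen. C5 is a plain methylene end with two hydrogens and no other group.

Now what happens at these atoms. N2-C5 forms and N1-C7 forms, each new bond joining a substituted atom to an unsubstituted one; in the same step N2-N9 drops to a single bond and C5-C7 drops to a single bond.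

The product `C[C@@:7]1([N+](=O)[O-])[N:1]=[N:9][N:2](c2c(F)c(F)c(F)c(F)c2F)[CH2:5]1` is a triazoline, a five-membered ring of three nitrogens and two carbons. Going round it: N1 is double-bonded to N9, N9 is singly bonded to N2, N2 is bonded to C5, C5 to C7, and C7 back to N1. The aryl group with its five fluorines stays on N2, which is now a neutral ring nitrogen with three single bonds. C5 is a ring methylene between N2 and C7. C7 keeps the methyl and nitro groups and now has four different substituents, drawn as one configuration. N1 and N9 carry no substituents, and the formal charges of the azide are gone from the ring.

46 reactions that we have computed ourselves make up a card of this reaction's class: each, as drawn, a 1,3-dipolar cycloaddition of an azide to an alkene, each with a path that joins its two ends; all of them are computed here along the path that bonds the substituted carbon of the alkene to the terminal nitrogen of the azide, and pair an azide with a 1,1-disubstituted alkene. Energies are electronic energies at ωB97M-V/def2-TZVP//B3LYP-D3(BJ)/def2-SVP in the gas phase; a barrier counts from the separated molecules. On the card the middle eight tenths of the barriers run from 15.7 kcal/mol to 22.0 kcal/mol, around a median of 19.2 kcal/mol. How far such an estimate carries, the members show: left out in turn and given the median of the others, they are missed by 2.5 kcal/mol on the mean; for 33% of them the estimate lies within two kcal/mol. The card's estimate for this reaction, made without it, comes to 19.2 kcal/mol. The calculation gives a barrier of 16.1 kcal/mol. Among the card's barriers this one lies inside the span that holds eight of ten. The estimate came out 3.1 kcal/mol too high, a miss larger than the card's mean error of 2.5 kcal/mol. At the saddle point, N2-C5 measures 2.02 Å to 2.18 Å in eight of ten of the card's reactions, 2.14 Å by the card's estimate and 2.06 Å in the calculation; N1-C7 measures 2.14 Å to 2.28 Å in eight of ten of the card's reactions, 2.18 Å by the card's estimate and 2.19 Å in the calculation. As judged by how far its bonds have changed, the saddle point is early.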